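On the board we have two amides, `C[N:9]([C:7](=[O:2])C(F)F)[Si:6](C)(C)C` and `CCC[C:7](=[O:2])[N:9](C)[Si:6](C)(C)C`. In each, N9 carries a methyl group and a trimethylsilyl group whose silicon is Si6, and N9 is bonded to the carbonyl carbon C7, which bears O2. The step is `C[N:9]([C:7](C(F)F)=[O:2])[Si:6](C)(C)C>>C/[N:9]=[C:7](\C(F)F)[O:2][Si:6](C)(C)C` for the first, and the second does the same thing. Si6 moves from N9 to O2: the Si6-O2 bond forms, the Si6-N9 bond breaks, N9-C7 rises to a double bond and C7-O2 drops to a single bond.

The one change is the group on C7, difluoromethyl in one member and propyl in the other. C7 holds neither a forming nor a breaking bond, and it stands directly between N9 and O2.

What should such a group do? The forecaster pictured a transition state with silicon bridging N9 and O2 and negative charge building on the N9-C7-O2 unit. The forecaster reasoned that the difluoromethyl group would pull electron density out of that unit and should stabilise the transition state relative to the reactant. A propyl group was thought to do the opposite to a slight degree. The forecaster expected the difluoromethyl member to have the lower barrier, and it guessed a gap for an effect that would act through one carbon.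

For the energies on the board, barriers are counted from the reactant at its lowest located minimum; unless something else is named they are given in electronic energy, in the gas phase, at ωB97M-V/def2-TZVP//B3LYP-D3(BJ)/def2-SVP. Now the direction of the effect: the blind forecast that the difluoromethyl member would have the lower barrier does not hold: the barrier in electronic energy above the reactant at its lowest located minimum at ωB97M-V/def2-TZVP//B3LYP-D3(BJ)/def2-SVP in the gas phase for the difluoromethyl member, 18.6 kcal/mol, is higher than that for the propyl member, 15.5 kcal/mol. The blind forecast of 2.5 kcal/mol for the gap by which the difluoromethyl member would lie below the other, both barriers taken in electronic energy above the reactant at its lowest located minimum at ωB97M-V/def2-TZVP//B3LYP-D3(BJ)/def2-SVP in the gas phase, came out 5.6 kcal/mol too large. As a single difference between the two members, the barrier in electronic energy above the reactant at its lowest located minimum at ωB97M-V/def2-TZVP//B3LYP-D3(BJ)/def2-SVP in the gas phase of the propyl member lies 3.1 kcal/mol below that of the difluoromethyl member.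

The next thing to ask is what each transition state looks like, with the group on C7 as the one change. Silicon is what moves. We want both of its contacts on the board. The optimised structures have Si6-O2 at 2.02 Å and Si6-N9 at 2.07 Å at the transition state of the difluoromethyl member, and alongside it we write Si6-O2 at 1.98 Å and Si6-N9 at 2.05 Å at the transition state of the propyl member. Taking the new silicon-oxygen contact on its own, Si6-O2 at the transition state of the propyl member, 1.98 Å, is shorter than that bond at the transition state of the difluoromethyl member, 2.02 Å.

Charges come into it too. Charges are IAO charges and bond orders are Wiberg bond orders in the IAO basis, at B3LYP-D3(BJ)/def2-SVP. The two members are about the same in the Si6-N9 distance, the charge on Si6, the charge on N9 and the charge on O2, all at the transition state.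

We still need a word on where each saddle point lies along the path. The transition state is central in both members.

And where does the step end, once silicon sits on oxygen? The reaction energy in electronic energy between the separate, relaxed molecules of the two sides at ωB97M-V/def2-TZVP//B3LYP-D3(BJ)/def2-SVP in the gas phase for the difluoromethyl member, 2.7 kcal/mol, and that for the propyl member, 2.5 kcal/mol, are about the same.

One more look at the barriers, now with the method that produced the geometries and frequencies. The barrier in electronic energy above the reactant at its lowest located minimum at B3LYP-D3(BJ)/def2-SVP in the gas phase for the propyl member, 17.8 kcal/mol, is lower than that for the difluoromethyl member, 20.5 kcal/mol.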